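Which groups sit on or next to the reacting atoms? The reaction as drawn is `COC(=O)c1ccc([C@H:9]2[CH2:5][C:6](OC)=[N:4]2)cc1>>COC(=O)c1ccc(/[CH:9]=[N:4]\[C:6](OC)=[CH2:5])cc1`.

The step drawn here, read from left to right, is a four-electron ring opening of a 1-azetine.

The reactant `COC(=O)c1ccc([C@H]2CC(OC)=N2)cc1` holds a ring of four atoms: three carbons and one nitrogen.

What does each of these atoms bear? C9 bears one hydrogen and a benzene ring, and it is the one stereocentre of the molecule as drawn. That benzene ring carries a methyl ester group at the para position. C5 is a methylene carbon with two hydrogens and no other substituent. C6 bears a methoxy group, joined through its oxygen. N4 bears no substituent and is bonded to C6 and C9 alone.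

How are these atoms linked in the reactant? C5 is bonded to both C9 and C6. C6 is doubly bonded to N4, and N4 is singly bonded to C9. C5 and C9 are therefore the two saturated carbons of the ring, and the methoxy group stands on the carbon of its double bond.

Which bonds change? Four bonds change: one breaks, and none forms. C5-C9 breaks. C5-C6 rises to a double bond. N4-C9 rises to a double bond. C6-N4 drops to a single bond.

What is new in the product `[CH2:5]=[C:6](/[N:4]=[CH:9]\c1ccc(C(=O)OC)cc1)OC`? The ring is gone, and C5, C6, N4 and C9 now form an open chain with a double bond at each end. C5 is a terminal methylene carbon. C6 still bears the methoxy group. C9 bears its hydrogen and the benzene ring and is no longer a stereocentre.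

Both barriers count from the reactant at its lowest located minimum, at B3LYP-D3(BJ)/def2-SVP in the gas phase, with geometries and harmonic frequencies of that level; in this class one molecule passes through the saddle point. Vibrations keep half a quantum each even at absolute zero: the zero-point energy; its change on the way to the saddle point goes into the barrier. The barrier goes from 36.2 kcal/mol in electronic energy to 34.2 kcal/mol with zero-point energy: by -2.0 kcal/mol. 329 reactions counted for the class: a median correction of -1.8 kcal/mol, four in five between -2.1 kcal/mol and -1.5 kcal/mol. Taking 1.8 kcal/mol off the electronic barrier of each of these reactions gave the one with zero-point energy to within 0.3 kcal/mol in at least four cases in five: the margin to keep. Here: 34.4 kcal/mol with the median correction, 34.2 kcal/mol by the calculation: 0.2 kcal/mol apart, inside the margin.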